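Let us put the step on the board and read it slowly: `C[C:8](C)=[N+:9]=[N-:3].COC(=O)C[C:2]#[C:5]C>>COC(=O)C[C:2]1=[C:5](C)[N:3]=[N:9][C:8]1(C)C`.

The forecaster reasoned that the two methyl groups on C8 should make that carbon nucleophilic.

The step drawn here, read from left to right, is a 1,3-dipolar cycloaddition of a diazo compound to an alkyne.

Partner A is `C[C:8](C)=[N+:9]=[N-:3]`, which bears N3, C8 and N9, and partner B is `C[C:5]#[C:2]CC(=O)OC`, which bears C2 and C5.

Before we follow that line of thought, let us read what the drawing itself gives us. C8 carries two methyl groups and is joined to N9, and N9 is joined to the terminal N3. In the other molecule the triple bond runs between C2 and C5. C5 carries a methyl group, and C2 carries a methylene group that leads on to the ester group. Two bonds form, C8-C2 and N3-C5, and a five-membered ring closes over C2, C5, N3, N9 and C8. In the drawn product one double bond stands between C2 and C5, and another stands between N3 and N9, while C8-N9 has dropped from a double to a single bond.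

The forecaster reasoned that the filled orbital of partner A would attack partner B. It expected C8-C2 to be shorter than N3-C5 at the transition state. The forecaster reasoned that the ester could lower the acceptor orbital of the alkyne through induction alone. It judged partner B an ordinary, unpolarised partner. It expected a barrier above the low end seen with strongly electron-poor alkynes. It assumed that the substitution at C8, C2 and C5 would add some cost. The forecaster reasoned that a strongly exothermic step should have an early transition state. The forecaster pictured both forming bonds as still long at that point.

Now we turn to the calculation. The setting, unless another is named: electronic energy, ωB97M-V/def2-TZVP//B3LYP-D3(BJ)/def2-SVP, the gas phase, with a barrier measured from the separated molecules.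

Let us follow the path from one end to the other. The path runs in one stage, across a saddle point with a single imaginary frequency of 419i cm-1.

What does the step release overall? The calculation gives a reaction energy of -61.5 kcal/mol at ωB97M-V/def2-TZVP//B3LYP-D3(BJ)/def2-SVP in the gas phase, in electronic energy, between the separate, relaxed molecules of the two sides.

And how high is the climb to the saddle point? One set of structures, the saddle point and the minima on both sides as optimised at B3LYP-D3(BJ)/def2-SVP, gives a barrier in electronic energy above the separated molecules in the gas phase of 10.4 kcal/mol at B3LYP-D3(BJ)/def2-SVP, 18.4 kcal/mol at B3LYP/6-31G(d), 12.6 kcal/mol at PBE0-D3(BJ)/def2-TZVP, 13.8 kcal/mol at ωB97X-D/def2-SVP and 14.0 kcal/mol at ωB97M-V/def2-TZVP.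

The blind forecast of 18.0 kcal/mol for the barrier in electronic energy above the separated molecules at ωB97M-V/def2-TZVP//B3LYP-D3(BJ)/def2-SVP in the gas phase lies 4.0 kcal/mol over the calculated value.

The two partners have to reach the geometry of the saddle point, and that has a price. The electronic distortion energy of partner A at B3LYP-D3(BJ)/def2-SVP in the gas phase, 15.2 kcal/mol, is larger than that of partner B, 12.8 kcal/mol. Against those costs stands an electronic interaction energy of -17.5 kcal/mol between the two distorted partners at the transition state at B3LYP-D3(BJ)/def2-SVP in the gas phase. Turning to the frontier orbitals, the gap from the HOMO of partner A to the LUMO of partner B at B3LYP-D3(BJ)/def2-SVP, 5.5 eV, is smaller than the gap from the HOMO of partner B to the LUMO of partner A at B3LYP-D3(BJ)/def2-SVP, 5.8 eV.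

Now for the bonds at the centre of the step. Take the carbon-carbon bond that closes the ring: the calculation has C8-C2 at 1.51 Å at the product end of the path and C8-C2 at 2.32 Å at the transition state.

The forecast of 2.25 Å for C8-C2 is 0.07 Å shorter than the calculated value and counts as a hit.

On the nitrogen-carbon side, the optimised structures have N3-C5 at 1.44 Å at the product end of the path and N3-C5 at 2.31 Å at the transition state.

The forecast of 2.55 Å for N3-C5 is 0.24 Å longer than the calculated value.

Lengths alone leave us wanting a second scale for the bonds. By bond order is meant the Wiberg bond order in the IAO basis, by charge the IAO charge, at B3LYP-D3(BJ)/def2-SVP. The bond order of C8-C2 at the transition state, 0.26, and that of N3-C5, 0.24, are about the same. Among the other bonds on the reacting atoms we read a bond order of 1.29 for C8-N9 at the transition state, a bond order of 2.50 for C2-C5 and a bond order of 2.27 for N9-N3. As for the charge, partner A has given up 0.11 e of charge at the transition state, and partner B has taken up 0.11 e of charge at the transition state.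

We can now place the transition state on the path. C8-C2 has covered 27% of the way to its product bond order at the transition state, and N3-C5 has covered 22% of the way to its product bond order. On average the two forming bonds stand at 25% of their change in bond order.

The blind forecast that the transition state would be early holds: the transition state is early.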